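I start with what the forecaster could see. It had the two drawn structures, the list of bonds that change, the method and the medium. It had no energy, no length and no bond order. I put myself in the same seat and read the structures.

The reactant is `O=[c:5]1[o:1][cH:6][n:3][n:7]1[CH3:4]`. It is a five-membered ring. The methyl carbon C4 sits on N7. N7 is joined to N3 on one side and to the carbonyl carbon C5 on the other. O1 links C5 to C6, and C6 is joined to N3. The product is `O=[C:5]=[N:7][N:3]([CH:6]=[O:1])[CH3:4]`. It is an open chain. The methyl group now sits on N3. Three bonds carry the step. C4-N3 forms. C4-N7 breaks. O1-C5 breaks, and that opens the ring. N7 stays on C5, and O1 stays on C6.

Now the forecaster's line of thought. The forecaster pictured the methyl carbon bridging the two neighbouring nitrogens while it moved. It reasoned that a saturated carbon would have to carry two partial bonds to nitrogen with no empty low-lying orbital to help. It thought that such a shift should be costly on its own. It expected the cleavage of the ring carbon-oxygen bond in the same step to add to the cost. It expected the growing isocyanate and the formyl group on N3 to give part of that back. From this the forecaster reasoned toward its value for the barrier. For the geometry it expected the methyl group roughly midway between the nitrogens, with C4-N7 stretched accordingly. It expected O1-C5 to be lengthened noticeably but not yet cleaved. The forecaster reasoned that the push to break O1-C5 would develop only as N7 let go of the methyl group. It judged the cleavage at C4-N7 to be roughly midway, and it thought that O1-C5 would trail slightly. The forecaster concluded that the transition state should be central.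

I go to the saddle point, geometry before energy. I take the migrating methyl group and its old bond. At the start the optimised structure has C4-N7 measuring 1.44 Å at the reactant end of the path. At the saddle point I find C4-N7 measuring 1.99 Å at the transition state. The forecast of 2.05 Å for C4-N7 is 0.06 Å longer than the calculated value and counts as a hit. The new bond comes next, and C4-N3 at the transition state, 1.90 Å, is shorter than C4-N7, 1.99 Å.

Then the ring bond. The reactant shows O1-C5 measuring 1.40 Å at the reactant end of the path. The saddle point shows O1-C5 measuring 1.45 Å at the transition state. On this length, the forecast of 1.75 Å for O1-C5 is 0.30 Å longer than the calculated value.

What moves at the saddle point? The structure has a single imaginary frequency of 807i cm-1. Within that mode, C4-N3 makes up 62% of the stretching of the three forming and breaking bonds in the imaginary mode, and O1-C5 makes up 5% of the stretching of the three forming and breaking bonds in the imaginary mode.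

How far has each bond come? I need a convention for that: the charges are IAO charges and the bond orders are of Wiberg's kind, in the IAO basis, at B3LYP-D3(BJ)/def2-SVP. For the old methyl bond, C4-N7 has covered 61% of the way to its product bond order at the transition state. For the new one, C4-N3 has covered 44% of the way to its product bond order. For the ring bond, O1-C5 has covered 10% of the way to its product bond order. As an overall figure, the three forming and breaking bonds have made 38% of their change in bond order on average. Where that places the saddle point: the blind forecast that the transition state would be central does not hold: the transition state is early.

The energy is what remains. The convention is stated once: the level is ωB97M-V/def2-TZVP//B3LYP-D3(BJ)/def2-SVP in the gas phase and the energies are given in electronic energy, unless something else is named; a barrier is counted from the minimum at the reactant end of the path. The two ends of the path are separated by a 16.8 kcal/mol reaction energy in electronic energy between the minima at the two ends of the path at ωB97M-V/def2-TZVP//B3LYP-D3(BJ)/def2-SVP in the gas phase. For the climb itself the calculation gives a barrier in electronic energy above the minimum at the reactant end of the path at ωB97M-V/def2-TZVP//B3LYP-D3(BJ)/def2-SVP in the gas phase that comes to 87.4 kcal/mol. The blind forecast of 52.0 kcal/mol for the barrier in electronic energy above the minimum at the reactant end of the path at ωB97M-V/def2-TZVP//B3LYP-D3(BJ)/def2-SVP in the gas phase lies 35.4 kcal/mol under the calculated value.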